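I start with what is drawn. One molecule is `C=CC[N+:9](=[CH2:6])[O-:7]`. N9 carries an allyl group, the methylene end C6 and O7. C6 is double-bonded to N9. N9 has a formal plus charge and O7 a formal minus charge. So the reacting chain is C6, N9, O7, three atoms with a charge pair on them.

The other molecule is `CS(=O)(=O)[C:2](C)=[CH2:3]`. Its double bond runs between C2 and C3. C2 carries a methyl group and a methylsulfonyl group. C3 is a bare methylene end, with no substituent on it.

Which bonds must form? The chain has two ends, C6 and O7, and the alkene has two carbons. Each end takes one carbon, and a ring of five atoms closes through N9. That leaves two ways to pair them. In one, O7 bonds to the substituted carbon C2 and C6 bonds to C3: `C=CC[N+:9](=[CH2:6])[O-:7].CS(=O)(=O)[C:2](C)=[CH2:3]>>C=CC[N:9]1[CH2:6][CH2:3][C@:2](C)(S(C)(=O)=O)[O:7]1`. Here C6-C3 forms and O7-C2 forms. In the other, C6 bonds to C2 and O7 bonds to C3: `C=CC[N+:9](=[CH2:6])[O-:7].CS(=O)(=O)[C:2](C)=[CH2:3]>>C=CC[N:9]1[CH2:6][C@:2](C)(S(C)(=O)=O)[CH2:3][O:7]1`. Here C6-C2 forms and O7-C3 forms. Either way, C6-N9 drops to a single bond and C2-C3 drops to a single bond.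

Each pairing comes in two shapes, exo and endo, with the methylsulfonyl group as the reference. The two products of one pairing are drawn with opposite configuration at C2, but the hand is arbitrary: they are mirror images, and each path gives both. That gives four names: the exo substituted carbon at oxygen path, the exo substituted carbon at carbon path, the endo substituted carbon at oxygen path and the endo substituted carbon at carbon path.

The forecaster reasoned that the methylsulfonyl group should make the alkene poor in electrons. It reasoned that O7 should be the more nucleophilic end and should reach for C3. The forecaster expected charge to gather on C2 next to the sulfonyl group. The forecaster judged that both substituted carbon at carbon paths would lie below both substituted carbon at oxygen paths. The forecaster argued that a methylsulfonyl group close to the allyl arm should cost more than a methyl group there. The forecaster expected that exo would lie below endo in each pair.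

One convention first: unless something else is named, barriers are counted from the separated molecules and given in electronic energy, in the gas phase, at ωB97M-V/def2-TZVP//B3LYP-D3(BJ)/def2-SVP. Now the four barriers. The blind forecast that the barriers would rise in the order the exo substituted carbon at carbon path, the endo substituted carbon at carbon path, the exo substituted carbon at oxygen path and the endo substituted carbon at oxygen path does not hold: in rising order of the barrier in electronic energy above the separated molecules at ωB97M-V/def2-TZVP//B3LYP-D3(BJ)/def2-SVP in the gas phase: the endo substituted carbon at carbon path, 3.5 kcal/mol; the endo substituted carbon at oxygen path, 5.0 kcal/mol; the exo substituted carbon at carbon path, 7.8 kcal/mol, and the exo substituted carbon at oxygen path, 8.4 kcal/mol, about the same.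

I set the two endo paths side by side. The endo substituted carbon at carbon path is favoured over the endo substituted carbon at oxygen path, of the paths computed. In numbers, the barrier in electronic energy above the separated molecules at ωB97M-V/def2-TZVP//B3LYP-D3(BJ)/def2-SVP in the gas phase of the endo substituted carbon at oxygen path lies 1.5 kcal/mol above that of the endo substituted carbon at carbon path. Now the two carbon-at-carbon paths. The barrier in electronic energy above the separated molecules at ωB97M-V/def2-TZVP//B3LYP-D3(BJ)/def2-SVP in the gas phase of the exo substituted carbon at carbon path lies 4.3 kcal/mol above that of the endo substituted carbon at carbon path.

Next I go inside the four transition states. The charges are IAO charges and the bond orders are of Wiberg's kind, in the IAO basis, at B3LYP-D3(BJ)/def2-SVP. I take the exo substituted carbon at oxygen path now. The transition state of the exo substituted carbon at oxygen path is early, and on average the two forming bonds stand at 38% of their change in bond order at the transition state of the exo substituted carbon at oxygen path. On to the exo substituted carbon at carbon path. The transition state of the exo substituted carbon at carbon path is central, and on average the two forming bonds stand at 42% of their change in bond order at the transition state of the exo substituted carbon at carbon path. The endo substituted carbon at oxygen path is my third. The transition state of the endo substituted carbon at oxygen path is early, and on average the two forming bonds stand at 37% of their change in bond order at the transition state of the endo substituted carbon at oxygen path. Last comes the endo substituted carbon at carbon path. The transition state of the endo substituted carbon at carbon path is central, and on average the two forming bonds stand at 42% of their change in bond order at the transition state of the endo substituted carbon at carbon path.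

How evenly are the two new bonds shared out along each path? In rising order of the synchronicity at the transition state: the endo substituted carbon at oxygen path, 0.82, and the exo substituted carbon at oxygen path, 0.83, about the same; the endo substituted carbon at carbon path, 0.91, and the exo substituted carbon at carbon path, 0.95, about the same. I stop at the exo substituted carbon at carbon path for a look at its two bonds. O7-C3 and C6-C2 are about equally far along at the transition state of the exo substituted carbon at carbon path.

I turn to the charges, O7 to begin with. In rising order of the charge on O7 at the transition state: the endo substituted carbon at oxygen path, -0.45 e, and the exo substituted carbon at oxygen path, -0.45 e, about the same; the exo substituted carbon at carbon path, -0.40 e, and the endo substituted carbon at carbon path, -0.39 e, about the same. The two alkene carbons are next, path by path. I find C3 with a charge of -0.31 e at the transition state of the exo substituted carbon at oxygen path and C2 with a charge of -0.14 e. Then I read C2 with a charge of -0.27 e at the transition state of the exo substituted carbon at carbon path and C3 with a charge of -0.20 e. After that I read C3 with a charge of -0.30 e at the transition state of the endo substituted carbon at oxygen path and C2 with a charge of -0.16 e. I finish with C2 with a charge of -0.28 e at the transition state of the endo substituted carbon at carbon path and C3 with a charge of -0.19 e.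

Does the charge on O7 go along with the barrier here?

Among the four paths, in two of the three pairs that differ in both, the lower barrier in electronic energy above the separated molecules at ωB97M-V/def2-TZVP//B3LYP-D3(BJ)/def2-SVP in the gas phase goes with the less negative charge on O7 at the transition state, in the other one with the more negative: the two do not go one way together; in two further pairs the barrier differs though that charge does not.

Now the reaction energies. In the calculation, in rising order of the reaction energy in electronic energy between the separate, relaxed molecules of the two sides at ωB97M-V/def2-TZVP//B3LYP-D3(BJ)/def2-SVP in the gas phase: the endo substituted carbon at oxygen path, -39.4 kcal/mol, and the exo substituted carbon at oxygen path, -39.4 kcal/mol, about the same; the endo substituted carbon at carbon path, -35.9 kcal/mol, and the exo substituted carbon at carbon path, -35.9 kcal/mol, about the same. Does the reaction energy go along with the barrier here?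

Among the four paths, in two of the three pairs that differ in both, the lower barrier in electronic energy above the separated molecules at ωB97M-V/def2-TZVP//B3LYP-D3(BJ)/def2-SVP in the gas phase goes with the higher reaction energy between the separate, relaxed molecules of the two sides, in the other one with the lower: the two do not go one way together; in two further pairs the barrier differs though the reaction energy does not.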